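`O=[S@:2]1[CH2:6][C:8](c2ccccc2Cl)=[CH:4][CH2:3][O:9]1`

Two groups stand on the ring of the sultine where the drawing marks change: an exocyclic oxygen on S2, and an ortho-chlorophenyl group on the alkene carbon C8: `O=[S@:2]1[CH2:6][C:8](c2ccccc2Cl)=[CH:4][CH2:3][O:9]1>>O=[S:2]=[O:9].Clc1ccccc1[C:8](=[CH2:6])[CH:4]=[CH2:3]`.

The step drawn here, read from left to right, is a retro-hetero-Diels-Alder loss of sulfur dioxide from a sultine to a diene.

The reactant `O=[S@:2]1[CH2:6][C:8](c2ccccc2Cl)=[CH:4][CH2:3][O:9]1` is a six-membered ring of one sulfur, one oxygen and four carbons, with S2 drawn as a stereocentre. Two ring bonds are gone on the product side: C6-S2 breaks, and C3-O9 breaks. The product side holds two molecules. One is sulfur dioxide, `O=[S:2]=[O:9]`, which contains S2, O9 and the oxygen that was exocyclic in the ring; O9-S2 rises to a double bond, and S2 is no stereocentre in this molecule. The other is the diene `[CH2:3]=[CH:4][C:8](=[CH2:6])c1ccccc1Cl`, an open chain of the four carbons C6, C8, C4 and C3. C6-C8 rises to a double bond, and C4-C3 rises to a double bond. The one carbon-carbon double bond of the ring, C8-C4, drops to a single bond. In the diene, the ortho-chlorophenyl group stands on the inner carbon C8, a single hydrogen stands on the inner carbon C4, and C6 and C3 are its two methylene ends.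

The class is one in which one molecule becomes two; the two reaction energies told here are taken between the separate, relaxed molecules of the two sides, as the product side's energy less the reactant side's; energies, geometries and harmonic frequencies alike come from B3LYP-D3(BJ)/def2-SVP, gas phase; free energies are for ideal gases at 298.15 K, each species at 1 atm. The electronic reaction energy of this step, 16.9 kcal/mol, becomes 0.5 kcal/mol in free energy: the correction amounts to -16.4 kcal/mol. By itself the entropy term is -13.8 kcal/mol: each of the two products has translation and rotation of its own, where the one reactant had a single share; the rest of the correction, -2.6 kcal/mol, is zero-point energy and thermal enthalpy. Across all classes, over 8,144 computed steps in which one molecule becomes two (none larger than 24 non-hydrogen atoms), around a median of -15.1 kcal/mol, four in five of the corrections lie from -17.1 kcal/mol to -13.3 kcal/mol; for a step whose class is not counted, that gives: electronic reaction energy less 15.1 kcal/mol, margin 2.0 kcal/mol. That margin comes from the steps counted, most of which lose a small molecule, and does not hold for every class: many steps that split a molecule take off about 18 kcal/mol. -16.3 kcal/mol is the median correction of 326 counted steps of this one class; four in five of them lie from -17.0 kcal/mol to -15.7 kcal/mol; the step told here stands inside that range. Knowing the class sharpens the estimate: take 16.3 kcal/mol off the electronic reaction energy of a further step to reach the one in free energy, margin 0.7 kcal/mol, as far as that range reaches from the median; both margins are on the correction between the two kinds of energy, neither on the level's own error. The coarser rule, worked on this step, gives 1.8 kcal/mol where the calculation has 0.5 kcal/mol: 1.3 kcal/mol apart, inside the coarser rule's margin of 2.0 kcal/mol. By the class's median, 16.9 kcal/mol less 16.3 kcal/mol, the estimate for this step is 0.6 kcal/mol: a gap of 0.1 kcal/mol to the computed 0.5 kcal/mol, inside the class's margin of 0.7 kcal/mol; of the two the class's rule lands nearer. The def2-SVP basis is too small for the bonds of oxidised sulfur. B3LYP-D3(BJ)/def2-SVP puts this step's electronic reaction energy too high: on the same geometries ωB97M-V/def2-TZVP gives +10.2 kcal/mol. In free energy that makes -6.2 kcal/mol, which is downhill, not uphill.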